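Which bonds change in the reaction `[BH3-:5][NH3+:9].C/[N:6]=[CH:7]/c1ccncc1>>[BH2:5][NH2:9].C[NH:6][CH2:7]c1ccncc1`, and how high is its barrier?

Boron B5 of the amine borane bears three hydrogens, H5 among them, and a formal negative charge. Nitrogen N9, bonded to B5, bears three hydrogens, H9 among them, and a formal positive charge, and the molecule is neutral overall. In the imine, nitrogen N6 bears a methyl group and is double-bonded to carbon C7, and C7 bears one hydrogen and a pyridine ring. That ring has six atoms, one of them a nitrogen, and it is attached through the carbon opposite that nitrogen.

The step drawn here, read from left to right, is a transfer of two hydrogens from an amine borane to an imine.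

N9 and B5 are bonded to each other, so H9 and H5 sit on neighbouring atoms of one molecule, and N6 and C7 are neighbours in the other. H9 is bonded to N9 on the left of the arrow and to N6 on the right. H5 is bonded to B5 on the left and to C7 on the right. Two bonds break: H9-N9 and B5-H5. Two bonds form: H9-N6 and H5-C7. C7-N6 drops to a single bond. The methyl group, the ring and the remaining hydrogens on B5, N9 and C7 keep their bonds as drawn. New on the right are a molecule in which B5 and N9 each bear two hydrogens and neither bears a formal charge, and a secondary amine in which N6 bears the methyl group, the former H9 and C7, while C7 bears two hydrogens, the former H5 among them, and the ring.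

Counted from the separated molecules; in this class two molecules meet at the saddle point; all at B3LYP-D3(BJ)/def2-SVP, geometries and harmonic frequencies too, as ideal gases at 298.15 K and 1 atm each. From electronic to Gibbs free energy a barrier adds three changes: zero-point energy, thermal enthalpy, and entropy times minus the temperature. This reaction's barrier: 6.8 kcal/mol in electronic energy, 15.9 kcal/mol in free energy; the correction is +9.1 kcal/mol. Two molecules become one unit at the saddle point, so free motion turns into vibration: the entropy term alone comes to +11.7 kcal/mol. 51 reactions of the class are counted: their median correction is +10.0 kcal/mol, and four of five run from +9.1 kcal/mol to +11.7 kcal/mol; here it lies at the lower end of that range. A margin of 1.7 kcal/mol around the electronic barrier plus 10.0 kcal/mol took in at least four in five of these reactions: keep it for a further reaction. Here: 6.8 kcal/mol plus 10.0 kcal/mol makes 16.8 kcal/mol, against 15.9 kcal/mol computed: 0.9 kcal/mol apart, inside the margin. With the geometries unchanged, a better level, ωB97M-V/def2-TZVP, gives this step an electronic barrier of 13.9 kcal/mol.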